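What exactly changes between the two sides of `COC(OC)[CH2:2][C:8](C)(C)[N+:6](=[O:4])[O-:7]>>COC(OC)[CH:2]=[C:8](C)C.[N:6](=[O:4])[OH:7]`?

Look at the reacting atoms and their neighbours. C8 carries two methyl groups and the nitro group, whose nitrogen is N6 and whose oxygens are O4 and O7. Its neighbour C2 is a methylene carbon, one of whose hydrogens is H2, and C2 is also bonded to a carbon bearing two methoxy groups. The step drawn here, read from left to right, is a five-centre loss of nitrous acid from a nitroalkane.

As drawn, N6 has a formal positive charge and O7 a formal negative charge, while O4 is joined to N6 by a double bond. The left side is one molecule, and the right side holds two. One is an alkene: C2 and C8 are its doubly bonded carbons, with the dimethoxymethyl carbon on C2 and two methyl groups on C8. The other is nitrous acid, in which N6 is neutral, doubly bonded to O4 and singly bonded to O7, and O7 carries the former H2. Two bonds are gone on the right side: H2-C2 breaks, and C8-N6 breaks. One bond is new: H2 passes from C2 to O7, and H2-O7 forms. C2-C8 rises to a double bond.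

Each reaction energy is taken between the separate, relaxed molecules of the two sides; both levels are run on one set of geometries, from B3LYP-D3(BJ)/def2-SVP; electronic energies in the gas phase are used throughout. The reaction energy of this step is 28.2 kcal/mol at B3LYP-D3(BJ)/def2-SVP, 22.5 kcal/mol at ωB97M-V/def2-TZVP; that is a shift of -5.7 kcal/mol. In this class, with 94 steps counted, the shift has its median at -5.3 kcal/mol; -6.1 kcal/mol to -4.4 kcal/mol holds eight of ten; this step is not among those counted; it lies inside that span. Given a further step of the class, take 5.3 kcal/mol off the value at B3LYP-D3(BJ)/def2-SVP, and the result estimates that step's reaction energy at ωB97M-V/def2-TZVP; 0.9 kcal/mol is the margin, as far as that span reaches from the median; such a margin covers the move from one level to the other and says nothing of the error left at the second. Applied to this step, the rule turns 28.2 kcal/mol into 22.9 kcal/mol (less 5.3 kcal/mol); at ωB97M-V/def2-TZVP the calculation gives 22.5 kcal/mol; the difference, 0.4 kcal/mol, is inside the margin; the rule aside, 5.7 kcal/mol separates the value at B3LYP-D3(BJ)/def2-SVP from the value at ωB97M-V/def2-TZVP.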